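Which bonds change in this step, how far does its barrier depend on the kind of calculation, and what is to be allowed for on a next step of its class?

As drawn, the step is `C[C@H:6]1[O:7][C:5](=O)[CH2:3][CH:9]=[C:4]1c1ccoc1>>C/[CH:6]=[C:4](/c1ccoc1)[CH:9]=[CH2:3].O=[C:5]=[O:7]`, and in the reactant C6 bears a methyl group and a hydrogen and is bonded to the ring oxygen O7, C4 bears a furan ring attached through a furan carbon that is not adjacent to the furan oxygen, and C5 is a carbonyl carbon. The step drawn here, read from left to right, is a retro-hetero-Diels-Alder loss of carbon dioxide from a 3,6-dihydro-2-pyranone to a diene.

The reactant is a six-membered ring of C6, O7, C5, C3, C9 and C4, with an ester link between O7 and C5. C3 is a methylene group between the carbonyl carbon C5 and the alkene carbon C9, which bears one hydrogen. C9 and C4 share the ring's carbon-carbon double bond, and C6 is the one stereocentre. Two bonds break: C3-C5 and C6-O7. C3-C9 rises to a double bond, C4-C6 rises to a double bond, and C9-C4 drops to a single bond. O7-C5 rises to a double bond. One product is carbon dioxide, `O=[C:5]=[O:7]`, built from C5, O7 and the carbonyl oxygen. The other, `[CH2:3]=[CH:9]/[C:4](=[CH:6]\C)c1ccoc1`, is an open-chain diene with a terminal methylene at C3, and C6 is now an alkene carbon whose methyl group stands opposite the furan ring on C4 across the new C4-C6 double bond. No hydrogen changes its atom, and the furan ring keeps all its bonds.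

Geometries from B3LYP-D3(BJ)/def2-SVP; on them electronic energies in the gas phase, barriers from the reactant at its lowest located minimum. The barrier of this step: 52.2 kcal/mol at M06-2X/def2-TZVP; 50.9 kcal/mol at ωB97M-V/def2-TZVP; the move, -1.3 kcal/mol. The 476 steps of its class computed alike show -1.4 kcal/mol in the median for that change, eight of ten between -1.8 kcal/mol and -0.9 kcal/mol: this step lies inside that span. In eight of ten or more of these steps the class's median, added to the barrier at M06-2X/def2-TZVP, gave the barrier at ωB97M-V/def2-TZVP to within 0.5 kcal/mol: on a next step of the class computed alike allow for that much. Held against this step: the sum, 50.8 kcal/mol, lies 0.1 kcal/mol from the barrier at ωB97M-V/def2-TZVP, 50.9 kcal/mol: inside the allowance.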